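`CC(C)O[C:5](=O)[O:3]/[CH:9]=[CH:2]\[CH:8]=[N:1]\C>>CC(C)O[C:5](=O)[N:1](C)/[CH:8]=[CH:2]\[CH:9]=[O:3]`

`CCO[C:5](=O)[O:3]/[CH:9]=[CH:2]\[CH:8]=[N:1]\C>>CCO[C:5](=O)[N:1](C)/[CH:8]=[CH:2]\[CH:9]=[O:3]`

Taken from left to right as drawn, each of the two reactions is a 1,5-shift of an acyl group from oxygen to nitrogen.

The single change between the two structures: C5 bears an isopropoxy group in the isopropoxy member and an ethoxy group in the ethoxy member. Left-hand side of each: an open chain with the atoms in the order N1, C8, C2, C9, O3, C5, a methyl group on N1, N1-C8 and C2-C9 drawn as double bonds, and C5 a carbonyl carbon bonded to O3 and the varied group. Right-hand side of each: an aldehyde at C9, with N1 bonded to its methyl group, C8 and C5, and C5 a carbonyl carbon bonded to N1 and the varied group. The right-hand side has a new bond, N1-C5, and O3-C5 is gone. In the same drawings N1-C8 drops to a single bond, C8-C2 rises to a double bond, C2-C9 drops to a single bond and C9-O3 rises to a double bond. The varied group sits on C5 on both sides, right on an atom whose bonds change. Its oxygen is bonded to C5, and the isopropyl or ethyl part lies one atom further off.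

The same structures, optimised at B3LYP-D3(BJ)/def2-SVP, are used for both kinds of energy, and the harmonic frequencies come from that level; reaction energies are ranked with their signs, the more negative being the lower, and not ranked at 1.0 kcal/mol or less apart; either member's reaction energy is a difference between the reactant and the product, each at its lowest located minimum: right-hand side less left-hand side; neither the level nor the medium changes: each number is a reaction energy at B3LYP-D3(BJ)/def2-SVP in the gas phase; in the free energies the temperature is 298.15 K and each molecule is an ideal gas at 1 atm.

In electronic energy the isopropoxy member shows a reaction energy of -13.4 kcal/mol, the ethoxy member one of -12.3 kcal/mol; the difference comes to 1.1 kcal/mol, and the lower value belongs to the isopropoxy member.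

Taken in free energy, the reaction energy is -11.8 kcal/mol in the isopropoxy member's case and -11.5 kcal/mol in the ethoxy member's, 0.3 kcal/mol from each other: no lower member is named.

On paper, the ethoxy member's reaction forwards and the isopropoxy member's backwards add up to an exchange, whose energy is the ethoxy member's reaction energy less the isopropoxy member's.

On going from electronic energy to free energy the reaction energy of the isopropoxy member shifts by +1.6 kcal/mol, the one of the ethoxy member by +0.8 kcal/mol; the difference reads +1.1 kcal/mol in electronic energy and +0.3 kcal/mol in free energy and so changes by 0.8 kcal/mol.

Within the class (169 counted pairs from 148 reactions), by size, reaction energies shift by 1.5 kcal/mol in the median and differences change by 0.6 kcal/mol; eight in ten differences change by no more than 1.1 kcal/mol; a lower member can be named in electronic energy in 108 pairs: in free energy the same member is lower in 98, the other in none, and the call is too close in 10; this pair was itself counted for the class.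

For one more pair from the class, take the difference in free energy to be its value in electronic energy: within 1.1 kcal/mol of that value eight times out of ten; the lower member stays the lower in 98 of 108 pairs that can be ranked; a difference changes by 0.6 kcal/mol in the median, a reaction energy on its own shifts by 1.5 kcal/mol: at least twice as much; what is measured is the change of the kind of energy, not the error of the harmonic treatment.

Carried over unchanged, this pair's difference would be off by 0.8 kcal/mol, within the 1.1 kcal/mol allowed; the ranking that can be given in electronic energy, with the isopropoxy member lower, is too close to call in free energy.

How often such an estimate holds was counted on some computed cases of the class; for further cases it may hold less often.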